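`O=[N+]([O-])c1cccc([N:6]=[N+:7]=[N-:4])c1.C[C:5]#[CH:9]`

Two bonds have to be made, N6-C9 and N4-C5, in `O=[N+]([O-])c1cccc([N:6]=[N+:7]=[N-:4])c1.C[C:5]#[CH:9]>>C[c:5]1[n:4][n:7][n:6](-c2cccc([N+](=O)[O-])c2)[cH:9]1`. The step drawn here, read from left to right, is a 1,3-dipolar cycloaddition of an azide to an alkyne. Take nothing on trust beyond the drawing. N6 is the azide nitrogen that carries the aryl ring, whose nitro group stands meta to it; N7 is the central nitrogen of the azide and N4 its terminal one. On the alkyne, C9 bears the hydrogen and C5 bears the methyl group. The drawing therefore pairs the aryl-bearing nitrogen with the hydrogen-bearing carbon, and the terminal nitrogen with the methyl-bearing carbon. Nothing leaves: every atom of the two reactants reappears in the product. The product has a five-membered ring of three nitrogens and two carbons. The drawing keeps the hydrogen on C9 and the methyl group on C5 in the product. C9-C5 is drawn as the triple bond of the alkyne, and in the product it stands in that ring, as does N7-N4.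

What exactly will the numbers mean? The level is B3LYP-D3(BJ)/def2-SVP in the gas phase and the energies are given in electronic energy, unless something else is named; a barrier is counted from the complex of the two partners. Likewise, the charges are IAO charges and the bond orders are of Wiberg's kind, in the IAO basis.

Trust begins with distances. How far apart do N6 and C9 stand on the climb, and N4 and C5? In the calculation, at 25% of the stretch of the path in which the bonds change the electronic energy at B3LYP-D3(BJ)/def2-SVP in the gas phase is 21.0 kcal/mol above the complex of the two partners, with N6-C9 at 2.28 Å (bond order 0.21), N4-C5 at 2.21 Å (0.24). Where does the transition state lie? The transition state comes at 31% of the stretch of the path in which the bonds change. How high is that saddle point above the complex? The calculation finds a barrier in electronic energy above the complex of the two partners at B3LYP-D3(BJ)/def2-SVP in the gas phase that comes to 21.5 kcal/mol. Beside it stands a barrier in electronic energy above the complex of the two partners at ωB97M-V/def2-TZVP//B3LYP-D3(BJ)/def2-SVP in the gas phase that comes to 25.7 kcal/mol. How much of the bonding between N6 and C9, and between N4 and C5, is in place at that saddle point? The two forming bonds have made 23% of their change in bond order at the transition state, on average: by that measure (under 40% early, over 60% late) it is early; where it lies on the way, in per cent of the stretch, is another measure. Along the path the bonds change in one stage.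

N6-C9 and N4-C5 are absent from the reactants as drawn, and a sceptic checks both again. What lengths and bond orders do they reach? On the computed path, at 97% of the stretch of the path in which the bonds change the electronic energy at B3LYP-D3(BJ)/def2-SVP in the gas phase is 41.0 kcal/mol below the complex of the two partners, with N6-C9 at 1.52 Å (bond order 1.11), N4-C5 at 1.39 Å (1.23). At 97% of that stretch the path is not yet at its end: the energy there lies 21.6 kcal/mol above the minimum at the product end of the path. The calculation gives a reaction energy of -62.6 kcal/mol in electronic energy between the minima at the two ends of the path at B3LYP-D3(BJ)/def2-SVP in the gas phase.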